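`C[C:7](C)([CH2:6]C(F)F)[N+:4](C)(C)[O-:8]>>C[C:7](C)=[CH:6]C(F)F.C[N:4](C)[OH:8]` and `C[C:7](C)([CH2:6]CC#N)[N+:4](C)(C)[O-:8]>>C[C:7](C)=[CH:6]CC#N.C[N:4](C)[OH:8]`.

The two reactions drawn here belong to one class: read from left to right, each is a Cope elimination.

Both reactions keep one frame: an amine oxide in which N4, formally positive, carries two methyl groups and the formally negative oxygen O8, and is bonded to C7. C7 holds two methyl groups as well and is bonded to the methylene carbon C6. The bond changes are the same in both members. O8 takes up H6 from C6: the H6-O8 bond forms and the H6-C6 bond breaks. The C7-N4 bond breaks, and C6-C7 rises to a double bond. The one group that is changed stands on C6, the carbon that gives up H6. The difluoromethyl member has a difluoromethyl group there, with two fluorine atoms on the carbon attached to C6. The cyanomethyl member has a cyanomethyl group, with a methylene carbon attached to C6 and the cyano group on that methylene carbon. Both members release dimethylhydroxylamine, in which N4 bears the two methyl groups and O8 bears the former H6. The other product is an alkene with two methyl groups on C7 and the changed group on C6.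

The energies at both levels rest on the geometries optimised at B3LYP-D3(BJ)/def2-SVP; at 1.0 kcal/mol or less a gap counts as too close to call; electronic energy and the gas phase apply to every barrier here; the two barriers have the same kind of zero: the reactant at its lowest located minimum. At M06-2X/def2-TZVP, the difluoromethyl member has a barrier of 23.4 kcal/mol and the cyanomethyl member one of 26.4 kcal/mol; the gap is 3.0 kcal/mol, and the lower barrier is the difluoromethyl member's. At ωB97M-V/def2-TZVP one finds a barrier of 22.7 kcal/mol for the difluoromethyl member and of 25.7 kcal/mol for the cyanomethyl member; between the two lies a gap of 3.0 kcal/mol, the difluoromethyl member being the lower. The change from M06-2X/def2-TZVP to ωB97M-V/def2-TZVP moves the difluoromethyl member's barrier by -0.7 kcal/mol and the cyanomethyl member's by -0.7 kcal/mol: taken as the cyanomethyl member's barrier less the difluoromethyl member's, the gap is +3.0 kcal/mol before the change and after, the same to the tenth. For the 64 pairs counted in this class, which 80 reactions make up, the same change of level moves a barrier by 0.7 kcal/mol in the median and a pair's gap by 0.3 kcal/mol, sizes without sign; eight of ten gaps move by 0.7 kcal/mol or less; taken over the 48 pairs whose gap is called at M06-2X/def2-TZVP: the same order at ωB97M-V/def2-TZVP in 45, the other order in none, too close to call in 3; this pair is among those counted. If a further pair of this class is in question, carry the gap over from M06-2X/def2-TZVP to ωB97M-V/def2-TZVP unchanged and allow 0.7 kcal/mol, which covers eight cases of ten; a barrier by itself moves by 0.7 kcal/mol in the median, at least twice as far as a gap (0.3 kcal/mol); how true either level is lies outside these numbers. For this pair the gap's move is 0.0 kcal/mol: within the 0.7 kcal/mol that covers eight cases of ten; the difluoromethyl member has the lower barrier at M06-2X/def2-TZVP and at ωB97M-V/def2-TZVP alike: the order holds.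

How often such an estimate holds was counted on some computed cases of the class; for further cases it may hold less often.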